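Notes to self on `Br[C:3]#[N+:4][O-:9].O=C1CCC[CH:7]=[C:6]1F>>O=C1CCC[C@H:7]2[O:9][N:4]=[C:3](Br)[C@@:6]12F`, starting from what sits where. In `Br[C:3]#[N+:4][O-:9]` the bromine is on C3, C3 is triply bonded to N4, and N4 carries the formal positive charge next to the negative O9. In `O=C1CCC[CH:7]=[C:6]1F` the fluorine is on C6, which is also the ring carbon attached to the carbonyl carbon. C7 has one hydrogen and a methylene neighbour. The ring of this enone has six atoms as drawn.

Reading across to `O=C1CCC[C@H:7]2[O:9][N:4]=[C:3](Br)[C@@:6]12F`: C3-C6 forms and O9-C7 forms, so a second ring is fused onto the carbocycle along C6 and C7. C3-N4 drops to a double bond. C6-C7 drops to a single bond. In the product C6 holds the fluorine, the carbonyl carbon, C7 and C3, with the bromine still on C3. At the transition state the reacting atoms C3, N4, O9, C7 and C6 make a ring of five atoms.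

The question I keep tripping over: how high is the barrier, and what exactly does that phrase name? Is it one number for this saddle point, or one number per way of evaluating the energy?

The convention for these notes: unless something else is named, an energy here is an electronic energy at ωB97M-V/def2-TZVP on geometries from B3LYP-D3(BJ)/def2-SVP in the gas phase, and a barrier is counted from the separated molecules. Under that convention the calculation finds a barrier of 9.8 kcal/mol in electronic energy above the separated molecules at ωB97M-V/def2-TZVP//B3LYP-D3(BJ)/def2-SVP in the gas phase.

Now keep the geometries as they are and swap only the level used for the energy. Side by side, on the geometries optimised at B3LYP-D3(BJ)/def2-SVP, the saddle point's and those of the minima on both sides, the barrier in electronic energy above the separated molecules in the gas phase comes to 5.5 kcal/mol at B3LYP-D3(BJ)/def2-SVP, 2.7 kcal/mol at B3LYP-D3(BJ)/6-31G(d), 8.9 kcal/mol at M06-2X/6-31G(d), 13.2 kcal/mol at M06-2X/def2-TZVP and 9.8 kcal/mol at ωB97M-V/def2-TZVP.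

What does each swap do relative to the level that produced the geometries? Going through them one at a time, set against B3LYP-D3(BJ)/def2-SVP, B3LYP-D3(BJ)/6-31G(d)//B3LYP-D3(BJ)/def2-SVP lowers the barrier, counted from the separated molecules, by 2.7 kcal/mol, both in electronic energy in the gas phase. Next in the list, set against B3LYP-D3(BJ)/def2-SVP, M06-2X/6-31G(d)//B3LYP-D3(BJ)/def2-SVP raises the barrier, counted from the separated molecules, by 3.4 kcal/mol, both in electronic energy in the gas phase. For the remaining entry, set against B3LYP-D3(BJ)/def2-SVP, M06-2X/def2-TZVP//B3LYP-D3(BJ)/def2-SVP raises the barrier, counted from the separated molecules, by 7.8 kcal/mol, both in electronic energy in the gas phase.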